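`COC(=O)c1c[n:7][c:9]([N:3]=[N+:8]=[N-:4])s1`

Start with what sits on the reacting atoms. C9 is a ring carbon with two ring neighbours, the sulfur and the nitrogen N7, and its third bond goes out to an azide chain through N3, which runs on to N8 and ends at N4. N7 itself carries no substituent: it is bonded to C9 and to the ring carbon that bears a hydrogen. The methyl ester group stands on the remaining ring carbon, the one bonded to sulfur, and that carbon is bonded to neither N7 nor C9. So the five-membered ring of the reactant is a thiazole, and its azide stands on the carbon between sulfur and nitrogen.

You can see the whole change in one line: `COC(=O)c1c[n:7][c:9]([N:3]=[N+:8]=[N-:4])s1>>COC(=O)c1c[n:7]2[c:9](s1)[n:3][n:8][n:4]2`. What has happened between the two sides? Follow the end of the chain: N4 carries a formal negative charge as drawn, and on the right it is bonded to N7. N7-N4 forms, and every atom on the left is still there on the right. Now count the atoms of the new ring: N7, C9, N3, N8 and N4 make five, and this five-membered ring is a tetrazole that shares the bond N7-C9 with the thiazole. What about the formal charges on N8 and N4? The product as drawn has none. And the ester group? Its atoms keep their bonds on both sides of the arrow, and so does the sulfur, which stays bonded to C9 and to the ester-bearing carbon. The whole step is a ring closure of an azide onto a neighbouring ring nitrogen. How high is the saddle point on the way there?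

Energies are electronic, at B3LYP-D3(BJ)/def2-SVP; the barrier is counted from the minimum at the reactant end of the path; each number in a solvent rests on single points at the gas-phase geometries and is set against the gas phase; 0.5 kcal/mol or less counts as about the same. The calculation gives the ring closure a barrier of 24.4 kcal/mol in the gas phase. The conductor-like model lowers the barrier by 0.4 kcal/mol in acetonitrile and lowers it by 0.2 kcal/mol in toluene: both count as about the same as in the gas phase. SMD lowers the barrier by 1.2 kcal/mol in acetonitrile and lowers it by 0.9 kcal/mol in toluene. The two continuum models part most for acetonitrile: SMD gives a barrier 0.8 kcal/mol lower than the conductor-like model. The charges are IAO charges. The labelled atoms are the ring nitrogen N7, the ring carbon C9 and the three azide nitrogens N3, N8 and N4; at them N7-N4 forms, C9-N3 gains double-bond character, and N8-N4 and N7-C9 are the two further bonds whose computed order changes. The labelled atoms bear 0.38 e less charge, whatever its sign, at the transition state than at the reactant end of the path. Take 100 steps computed alike whose labelled atoms bear over 0.10 e less charge, signs aside, at the transition state: acetonitrile in the conductor-like model lowers the barrier in 31 of them, leaves it about the same in 35 and raises it in 34; this step is among the 35 with about the same barrier; in SMD acetonitrile lowers this step's barrier.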